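`COC(=O)[C:7]1=[CH:9][CH:5]=[CH:6]C1.c1coc(C[CH:2]=[O:3])n1`

What does exchanging the ethyl group on C7 of the diene for a methoxycarbonyl group do to the barrier and the transition state of its ring-forming step with the aldehyde `O=CCc1ncco1`?

What stays the same in both reactions is the aldehyde, the ring of five atoms in the diene, and the set of reacting atoms. The methoxycarbonyl reaction is drawn as `COC(=O)[C:7]1=[CH:9][CH:5]=[CH:6]C1.c1coc(C[CH:2]=[O:3])n1>>COC(=O)[C@:7]12C[C@H:6]([CH:5]=[CH:9]1)[O:3][C@H:2]2Cc1ncco1`, and the ethyl member starts from `CC[C:7]1=[CH:9][CH:5]=[CH:6]C1` in place of `COC(=O)[C:7]1=[CH:9][CH:5]=[CH:6]C1`. The diene runs C7, C9, C5, C6, and a methylene group closes its ring. Its two ends take up the carbonyl group of the aldehyde: C7 bonds to the carbonyl carbon C2, and C6 bonds to the carbonyl oxygen O3. Two bonds form, C7-C2 and C6-O3. In the drawn product, C9-C5 rises to a double bond, while C7-C9, C5-C6 and C2-O3 each drop to a single bond.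

What differs is the group on C7, an atom that gains a bond in this step. C6 stands at the other end of the diene. Two questions are open. How high is the barrier in each member? How has each new bond come along at each transition state?

Throughout, energies are given in electronic energy at ωB97M-V/def2-TZVP//B3LYP-D3(BJ)/def2-SVP in the gas phase and a barrier is counted from the separated molecules, unless something else is named. Each member's transition state is the exo one; the endo paths are not compared here. For this pair of reactions the calculation finds that going from the ethyl member to the methoxycarbonyl member lowers the barrier in electronic energy above the separated molecules at ωB97M-V/def2-TZVP//B3LYP-D3(BJ)/def2-SVP in the gas phase by 1.3 kcal/mol, from 20.3 kcal/mol to 19.0 kcal/mol.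

Now the transition states. The changed group stands on C7. The next bond to ask about is C7-C2. In the optimised structures, C7-C2 at the transition state of the methoxycarbonyl member, 2.04 Å, is longer than that bond at the transition state of the ethyl member, 2.00 Å. By bond order is meant the Wiberg bond order in the IAO basis, at B3LYP-D3(BJ)/def2-SVP. On that measure, the share of its change in bond order that C7-C2 has made at the transition state of the ethyl member, 54%, and that at the transition state of the methoxycarbonyl member, 52%, are about the same.

Then comes C6-O3, the new bond at the other end of the diene. For this bond, C6-O3 at the transition state of the ethyl member, 2.05 Å, is longer than that bond at the transition state of the methoxycarbonyl member, 1.95 Å. In terms of bond order, the share of its change in bond order that C6-O3 has made at the transition state of the ethyl member, 38%, is smaller than that at the transition state of the methoxycarbonyl member, 45%. Placed along the path, the transition state is central in both members.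

For the end of the step, the reaction energy in electronic energy between the separate, relaxed molecules of the two sides at ωB97M-V/def2-TZVP//B3LYP-D3(BJ)/def2-SVP in the gas phase for the methoxycarbonyl member, -11.7 kcal/mol, is higher than that for the ethyl member, -13.5 kcal/mol. The calculation also has it that the barrier in electronic energy above the separated molecules at B3LYP-D3(BJ)/def2-SVP in the gas phase for the methoxycarbonyl member, 15.0 kcal/mol, is lower than that for the ethyl member, 16.1 kcal/mol.

How does the C6-O3 distance at the transition state go with the barrier in this pair?

In this pair the lower barrier in electronic energy above the separated molecules at ωB97M-V/def2-TZVP//B3LYP-D3(BJ)/def2-SVP in the gas phase goes with the shorter C6-O3 distance at the transition state.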